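`C[CH:7]1O[C:8](N)=[C:2](O)[C:3]1=[O:5]`

What can be read off the structures before any number is asked for? Both members are five-membered rings holding one ring oxygen, a carbonyl group at C3, a hydroxyl group on C2 and an amino group on C8. In `C[CH:7]1O[C:8](N)=[C:2](O)[C:3]1=[O:5]` the saturated ring carbon C7 bears a methyl group and a hydrogen; in `N[C:8]1=[C:2](O)[C:3](=[O:5])[CH2:7]O1` it bears two hydrogens. Nothing else is changed. C7 is itself a reacting atom: C7-C3 breaks and C7-C8 forms, so the ring contracts to a three-membered ring of C7, C8 and the oxygen, and C3 ends in a ketene group outside it, as in `C[CH:7]1O[C:8](N)=[C:2](O)[C:3]1=[O:5]>>C[CH:7]1O[C:8]1(N)[C:2](O)=[C:3]=[O:5]`.

What would a methyl group on the migrating carbon do? The forecaster pictured a shift in which C7 would be bound to both C3 and C8 at once and would be short of electrons there. It reasoned that a methyl group should stabilise such a centre at the transition state, and that a secondary carbon should migrate better than a primary one. The forecaster thought that the methyl group would also come close to the groups on C8, yet it expected the electronic help to outweigh this. The methyl member should then have the lower barrier.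

An energy needs its convention: barriers are counted from the minimum at the reactant end of the path; unless something else is named they are given in electronic energy, in the gas phase, at ωB97M-V/def2-TZVP//B3LYP-D3(BJ)/def2-SVP. On which member stands where, the blind forecast that the methyl member would have the lower barrier does not hold: the barrier in electronic energy above the minimum at the reactant end of the path at ωB97M-V/def2-TZVP//B3LYP-D3(BJ)/def2-SVP in the gas phase for the methyl member, 80.3 kcal/mol, is higher than that for the hydrogen member, 79.1 kcal/mol. For the size of the difference, the blind forecast of 2.0 kcal/mol for the gap by which the methyl member would lie below the other, both barriers taken in electronic energy above the minimum at the reactant end of the path at ωB97M-V/def2-TZVP//B3LYP-D3(BJ)/def2-SVP in the gas phase, came out 3.2 kcal/mol too large. Put directly, the barrier in electronic energy above the minimum at the reactant end of the path at ωB97M-V/def2-TZVP//B3LYP-D3(BJ)/def2-SVP in the gas phase of the methyl member lies 1.2 kcal/mol above that of the hydrogen member.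

What has to be known next is how each transition state looks at C7. The bond that C7 gives up comes up for inspection: C7-C3 at the transition state of the methyl member, 2.32 Å, is longer than that bond at the transition state of the hydrogen member, 2.27 Å. Within the methyl member, C7-C3 at the transition state of the methyl member, 2.32 Å, is longer than C7-C8, 1.79 Å. Within the hydrogen member, C7-C3 at the transition state of the hydrogen member, 2.27 Å, is longer than C7-C8, 1.78 Å. Where on the path do these saddle points lie? According to the calculation, the transition state is late in both members.

A charge needs its definition as well: by bond order is meant the Wiberg bond order in the IAO basis, by charge the IAO charge, at B3LYP-D3(BJ)/def2-SVP. On the substituted carbon, the charge on C7 at the transition state of the hydrogen member, -0.20 e, is more negative than that at the transition state of the methyl member, -0.04 e. For the rest of the reacting atoms, the two members are about the same in the C7-C8 distance, the charge on C3 and the charge on C8, all at the transition state.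

Where does the step end? In the computed energies of the end points, the reaction energy in electronic energy between the minima at the two ends of the path at ωB97M-V/def2-TZVP//B3LYP-D3(BJ)/def2-SVP in the gas phase for the hydrogen member, 51.4 kcal/mol, and that for the methyl member, 52.1 kcal/mol, are about the same.

Does the geometry's own level tell of the same barriers? There the optimised path has a barrier for the methyl member of 80.6 kcal/mol in electronic energy above the minimum at the reactant end of the path at B3LYP-D3(BJ)/def2-SVP in the gas phase. Its counterpart shows a barrier for the hydrogen member of 79.4 kcal/mol in electronic energy above the minimum at the reactant end of the path at B3LYP-D3(BJ)/def2-SVP in the gas phase.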